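A: Start with the ring as drawn, `O=[C:1]1[CH2:9][CH:7]=[C:4](C2CCCC2)[CH2:6][O:2]1`: it has six members. Going round it, we meet C1, C9, C7, C4, C6 and O2. C1 is a carbonyl carbon, bonded to O2 and to the methylene C9. C6 is a second methylene, bonded to O2 and to C4. C4 carries the cyclopentyl group and is doubly bonded to C7, and C7 is joined to C9.

B: So each methylene stands between the double bond and the ester unit. What leaves?

A: Carbon dioxide, `O=[C:1]=[O:2]`, made of C1, O2 and the carbonyl oxygen. The four remaining ring carbons stay behind as the diene `[CH2:9]=[CH:7][C:4](=[CH2:6])C1CCCC1`, with the cyclopentyl group still on C4.

B: Which bonds are involved?

A: Two bonds break, C9-C1 and C6-O2. C9-C7 rises to a double bond, and so do C4-C6 and O2-C1. C7-C4 drops to a single bond.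

B: What would one predict from the drawings alone?

A: A forecaster with only these structures expected a cycloreversion with six electrons moving in a cycle. It expected a single transition state and no intermediate.

B: And between the two breaking bonds?

A: The forecaster reasoned that C6-O2 would be the weaker bond, as the alkyl-oxygen bond of an ester. The cyclopentyl group on C4 should help its cleavage by stabilising positive character developing at C6. The forecaster mistakenly supposed that C9-C1, in breaking, would have to develop enolate-like character on the carbonyl side (an enolate in fact needs that bond intact), and judged that this should be less favourable. C6-O2 should therefore change earlier along the path.

B: And the height and position of the transition state?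

A: The forecaster reasoned that carbon dioxide would be a poor partner for cycloaddition and the lactone stable, and it assumed that the cyclopentyl group would lower the barrier somewhat. It judged that gaining a conjugated diene would balance the loss of two sigma bonds. The transition state should then lie about midway.

B: Then let us follow the path.

A: One convention: what follows is electronic energy at B3LYP-D3(BJ)/def2-SVP in the gas phase wherever nothing else is named, with each barrier counted from the minimum at the reactant end of the path. The charges are IAO charges and the bond orders are of Wiberg's kind, in the IAO basis.

B: Where do C9-C1 and C6-O2 stand on the climb?

A: At 24% of the stretch of the path in which the bonds change the electronic energy at B3LYP-D3(BJ)/def2-SVP in the gas phase is 29.1 kcal/mol above the minimum at the reactant end of the path, with C9-C1 at 1.57 Å (bond order 0.89), C6-O2 at 1.87 Å (0.69).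

B: And the top of the path?

A: The transition state comes at 51% of the stretch of the path in which the bonds change. On its position, the blind forecast that the transition state would be central holds: judged by how far the bond changes have come, the transition state is central.

B: How high is it?

A: The calculation finds a 41.1 kcal/mol barrier in electronic energy above the minimum at the reactant end of the path at B3LYP-D3(BJ)/def2-SVP in the gas phase. Beside it stands a 46.5 kcal/mol barrier in electronic energy above the minimum at the reactant end of the path at ωB97M-V/def2-TZVP//B3LYP-D3(BJ)/def2-SVP in the gas phase. The blind forecast of 44.0 kcal/mol for the barrier in electronic energy above the minimum at the reactant end of the path at B3LYP-D3(BJ)/def2-SVP in the gas phase was 2.9 kcal/mol too high.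

B: And the end of that stretch, with the two molecules parting?

A: At 100% of the stretch of the path in which the bonds change the electronic energy at B3LYP-D3(BJ)/def2-SVP in the gas phase is 17.4 kcal/mol above the minimum at the reactant end of the path, with C9-C1 at 2.37 Å (bond order 0.08), C6-O2 at 2.50 Å (0.02).

B: Now the sequence of the two breaking bonds.

A: C6-O2 reaches half of its change at 41% of the stretch of the path in which the bonds change, and C9-C1 reaches half of its change at 60% of that stretch. The blind forecast that C6-O2 would change before C9-C1 along the path holds: along the path C9-C1 lags behind C6-O2.

B: And the shape of the whole path?

A: The forecast that the path would run in one stage holds: along the path the bonds change in one stage.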